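Student: How high is the barrier of this step, when one saddle point can be quoted with so many different numbers?

Tutor: Let us start with the drawing, `CS[C:6](=[S:8])[O:3][C@H:4](C=O)[CH:5](C)C>>CS[C:6]([SH:8])=[O:3].C[C:5](C)=[CH:4]C=O`. C4 carries a formyl group and the oxygen O3, and O3 links it to the thiocarbonyl carbon C6. C6 also bears a methylthio group and the sulfur S8. Next to C4 stands C5, with two methyl groups and the hydrogen H5. Across the arrow, H5-S8 forms, while H5-C5 and C4-O3 break. At the transition state the reacting atoms form a ring of six atoms.

The step drawn here, read from left to right, is a Chugaev elimination.

The forecaster reasoned that the two methyl groups on C5 would loosen H5. It thought that the formyl group on C4 would delocalize the forming double bond and lower the barrier. It judged that the same group would slightly weaken the polarization driving cleavage of C4-O3. It expected a barrier somewhat below that of a plain alkyl analogue. The forecaster reasoned that exchanging a thiocarbonyl for a carbonyl and forming a conjugated product should release energy. It expected the reaction to be downhill in electronic energy.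

To fix our terms, what follows is electronic energy at ωB97M-V/def2-TZVP on geometries from B3LYP-D3(BJ)/def2-SVP in the gas phase, with each barrier counted from the reactant at its lowest located minimum, wherever nothing else is named. On that footing the saddle point stands at a 43.1 kcal/mol barrier above the reactant at its lowest located minimum, in electronic energy at ωB97M-V/def2-TZVP//B3LYP-D3(BJ)/def2-SVP in the gas phase.

The blind forecast of 29.0 kcal/mol for the barrier in electronic energy above the reactant at its lowest located minimum at ωB97M-V/def2-TZVP//B3LYP-D3(BJ)/def2-SVP in the gas phase lies 14.1 kcal/mol under the calculated value.

Now we move away from bare electronic energy, one kind at a time. The first stop is a 39.4 kcal/mol barrier above the reactant at its lowest located minimum, in electronic energy with zero-point energy at ωB97M-V/def2-TZVP//B3LYP-D3(BJ)/def2-SVP in the gas phase.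

The enthalpy of activation is the enthalpy difference between the saddle point and the reactant.

For this kind the calculation gives a 39.6 kcal/mol barrier above the reactant at its lowest located minimum, in enthalpy at ωB97M-V/def2-TZVP//B3LYP-D3(BJ)/def2-SVP in the gas phase. Free energy with its treatment of the low modes brings us to a 39.1 kcal/mol barrier above the reactant at its lowest located minimum, in free energy (low modes after Grimme, 1 atm) at ωB97M-V/def2-TZVP//B3LYP-D3(BJ)/def2-SVP in the gas phase. Passing to the other standard state yields a 39.1 kcal/mol barrier above the reactant at its lowest located minimum, in free energy (low modes after Grimme, 1 M) at ωB97M-V/def2-TZVP//B3LYP-D3(BJ)/def2-SVP in the gas phase.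

Now let us vary the method instead. Level after level on the same structures (the saddle point and the minima on both sides, from B3LYP-D3(BJ)/def2-SVP), the barrier in electronic energy above the reactant at its lowest located minimum in the gas phase reads 37.6 kcal/mol at B3LYP-D3(BJ)/def2-SVP, 40.6 kcal/mol at PBE0-D3(BJ)/def2-SVP, 38.2 kcal/mol at PBE0-D3(BJ)/def2-TZVP, 44.2 kcal/mol at ωB97X-D/def2-SVP and 43.1 kcal/mol at ωB97M-V/def2-TZVP.

The surroundings come last. For toluene, the barrier, counted from the reactant at its lowest located minimum, falls by 1.4 kcal/mol on the way from the gas phase into the SMD (solvation model based on density) continuum model of toluene, at B3LYP-D3(BJ)/def2-SVP, in electronic energy. For acetonitrile, the barrier, counted from the reactant at its lowest located minimum, falls by 2.2 kcal/mol on the way from the gas phase into the SMD (solvation model based on density) continuum model of acetonitrile, at B3LYP-D3(BJ)/def2-SVP, in electronic energy.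

That leaves where the step leads. The path shows a -2.2 kcal/mol reaction energy between the minima at the two ends of the path, in electronic energy at ωB97M-V/def2-TZVP//B3LYP-D3(BJ)/def2-SVP in the gas phase. Full separation brings a 5.7 kcal/mol reaction energy between the separate, relaxed molecules of the two sides, in electronic energy at ωB97M-V/def2-TZVP//B3LYP-D3(BJ)/def2-SVP in the gas phase.

The blind forecast of -10.0 kcal/mol for the reaction energy in electronic energy between the separate, relaxed molecules of the two sides at ωB97M-V/def2-TZVP//B3LYP-D3(BJ)/def2-SVP in the gas phase lies 15.7 kcal/mol under the calculated value.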